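The forecaster reasoned from this drawing alone: `C/[N:5]=[C:7](\C)[O:6][C:9](=O)c1cccc([N+](=O)[O-])c1>>C[N:5]([C:7](C)=[O:6])[C:9](=O)c1cccc([N+](=O)[O-])c1`. As drawn, from left to right, this step is a Mumm rearrangement.

I read the left side atom by atom. N5 carries a methyl group and is double-bonded to C7. C7 carries a second methyl group and a single bond to O6. O6 is bonded to C9, the carbon of a carbonyl group. That carbonyl group hangs on a benzene ring with a nitro group. Now the right side. N5 is bonded to C7, to C9 and to its methyl group. C7 has a double bond to O6. So I commit to the bond changes. N5-C9 forms. O6-C9 breaks. C7-O6 rises to a double bond. C7-N5 drops to a single bond.

I go back to the forecaster. It reasoned that N5 would act as the nucleophile and attack C9. The forecaster pictured a cyclic arrangement of N5, C7, O6 and C9. The nitro group should draw electron density from C9 and should lower the barrier. The methyl group on N5 should add a little to the nucleophilicity of the nitrogen. The cyclic arrangement should force poor overlap. The forecaster judged that this poor overlap would outweigh both helps in the barrier. The product should be the stabler side with two carbonyl groups on nitrogen. That should pull the saddle point somewhat toward the reactant. The forecaster reasoned that the shift would still be rather symmetric. It expected C9 to stand roughly equidistant from N5 and O6. It expected a central transition state with N5-C9 slightly longer than O6-C9.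

Now I turn to the calculation. Unless something else is named, an energy here is an electronic energy at ωB97M-V/def2-TZVP on geometries from B3LYP-D3(BJ)/def2-SVP in the gas phase, and a barrier is counted from the reactant at its lowest located minimum. How high is the climb? The computed step has a 20.4 kcal/mol barrier in electronic energy above the reactant at its lowest located minimum at ωB97M-V/def2-TZVP//B3LYP-D3(BJ)/def2-SVP in the gas phase. The blind forecast of 28.0 kcal/mol for the barrier in electronic energy above the reactant at its lowest located minimum at ωB97M-V/def2-TZVP//B3LYP-D3(BJ)/def2-SVP in the gas phase came out 7.6 kcal/mol too high. For the whole step I note a reaction energy of -13.1 kcal/mol in electronic energy between the separate, relaxed molecules of the two sides at ωB97M-V/def2-TZVP//B3LYP-D3(BJ)/def2-SVP in the gas phase.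

Now the bond that breaks. I begin with O6-C9 measuring 1.39 Å at the reactant end of the path. Next comes O6-C9 measuring 1.69 Å at the transition state. The forecast of 1.75 Å for O6-C9 came out 0.06 Å too long, which counts as a hit.

On to the bond that forms. The optimised structure shows N5-C9 measuring 1.83 Å. The forecast of 1.95 Å for N5-C9 came out 0.12 Å too long, which counts as a hit. Then comes N5-C9 measuring 1.41 Å at the product end of the path.

Next, the electrons. By bond order is meant the Wiberg bond order in the IAO basis, by charge the IAO charge, at B3LYP-D3(BJ)/def2-SVP. I write the charges down in pairs. I start with a charge of -0.32 e on N5 at the reactant end of the path, against a charge of -0.24 e on N5 at the transition state. The next pair is a charge of -0.35 e on O6 at the reactant end of the path, against a charge of -0.42 e on O6 at the transition state. The third pair is a charge of 0.53 e on C9 at the reactant end of the path, against a charge of 0.49 e on C9 at the transition state.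

Now the bonds themselves. Around C9 I find a bond order of 0.47 for N5-C9 and a bond order of 0.54 for O6-C9. Around C7 I find a bond order of 1.26 for C7-O6 and a bond order of 1.56 for C7-N5. I check the progress of each bond in turn. N5-C9 stands at 43% of its change in bond order. O6-C9 stands at 43% of its change in bond order. I also note a synchronicity of 1.00 at the transition state. At the transition state, O6-C9 and N5-C9 are about equally far along.

That leaves the position of the saddle point. The blind forecast that the transition state would be central holds: the saddle point is central.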